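Take the bonds in `CC(C)c1cc[c:4](-[c:6]2[n:2][o:3][c:8](=O)[o:7]2)cc1>>CC(C)c1cc[c:4]([N:2]=[C:6]=[O:7])cc1.O=[C:8]=[O:3]`: C4-N2 forms, and C4-C6, N2-O3 and C8-O7 break. That is one new bond and three lost ones, and any account of the step has to deal with all four. The left side is a single molecule, `CC(C)c1cc[c:4](-[c:6]2[n:2][o:3][c:8](=O)[o:7]2)cc1`, a dioxazolone carrying an aryl group. Its ring has five atoms: going round it one meets C6, N2, O3, C8 and O7, and O7 is bonded back to C6. On the right stand two molecules, the isocyanate `CC(C)c1ccc(N=C=O)cc1` and carbon dioxide, `O=C=O`. As drawn, from left to right, this step is a loss of carbon dioxide from a dioxazolone to an isocyanate (the Lossen type).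

Now follow the atoms one by one. C4 is the carbon of the benzene ring that holds the heterocycle. In the reactant as drawn it is bonded to C6, and in the isocyanate it is bonded to N2. So the aryl group changes its partner, from the carbon of the heterocycle to the nitrogen next to that carbon. N2 stays attached to C6, and O7 stays attached to C6 as well. C6-O7 rises to a double bond. This carbon ends as the middle atom of the isocyanate group, with N2 on one side and O7 on the other.

The other part of the ring leaves as a unit. Once N2-O3 and C8-O7 have gone, the fragment that remains is C8 with two oxygens: O3, and the carbonyl oxygen that C8 already bears outside the ring. O3-C8 rises to a double bond, and C8 then has two carbon-oxygen double bonds, which makes it carbon dioxide.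

As for what sits at the reacting atoms, the list is short. C8 bears that carbonyl oxygen. C6 bears the aryl group. N2 and O3 carry nothing beyond their neighbours in the ring. The two ring carbons next to C4 each carry hydrogen, and an isopropyl group stands on the ring carbon para to C4. That isopropyl group appears unchanged on both sides of the reaction.

The question left is where the saddle point lies on the path from this dioxazolone to these two products.

A bond's progress is the share made of its change in Wiberg bond order from end to end of the path; the energies, electronic, in the gas phase, at B3LYP-D3(BJ)/def2-SVP, count from the minimum at the reactant end of the path. The step has a barrier of 41.9 kcal/mol and a reaction energy of -45.1 kcal/mol. The saddle point in numbers: C4-N2 2.13 Å (bond order 0.18), C4-C6 1.52 Å (bond order 0.85), N2-O3 1.95 Å (bond order 0.34) and C8-O7 2.06 Å (bond order 0.24). There the four forming and breaking bonds have come 45% of their way on the mean; in its class, 65 steps computed alike, the median is 45% and eight of ten lie between 44% and 46%: this step lies at that median. Halved at the median of their reaction energies, -46.0 kcal/mol, these steps show a median of 45% at the saddle points of the more downhill half and of 46% in the other half: in this class the two halves do not part clearly; this step is of the less downhill half. Beside two other classes computed alike, from the most downhill on, each with its median reaction energy and the median of how far the bonds have come at its saddle points: this step's own class, 65 steps: -46.0 kcal/mol, 45%; 90 steps of the kind a Wolff rearrangement: -23.2 kcal/mol, 40%; 49 steps of the kind a loss of carbon monoxide from a pyrrole-2,3-dione to an imidoylketene: +39.7 kcal/mol, 75%. At the more reliable ωB97M-V/def2-TZVP the median reaction energy for the Wolff rearrangement would be about -33 kcal/mol in place of -23.2 kcal/mol. At ωB97M-V/def2-TZVP the median reaction energy for the loss of carbon monoxide from a pyrrole-2,3-dione to an imidoylketene would be about +31 kcal/mol in place of +39.7 kcal/mol.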